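The groups can be read straight off `COC[N:7]=[N+:8]=[N-:6].CN(C)[C:1]#[C:4]C>>COC[n:7]1[n:8][n:6][c:4](C)[c:1]1N(C)C`: a methoxymethyl group sits on N7 of the azide, a dimethylamino group on C1 of the alkyne and a methyl group on C4. As drawn, from left to right, this step is a 1,3-dipolar cycloaddition of an azide to an alkyne. In the azide `COC[N:7]=[N+:8]=[N-:6]` the three nitrogens form a chain, N7, N8, N6, with the formal plus charge on the middle atom N8 and the formal minus charge on the end atom N6. N7 is the one nitrogen that carries a carbon, the methylene of the methoxymethyl group, and that methylene also carries the ether oxygen. In the alkyne `C[C:4]#[C:1]N(C)C` C1 and C4 share the triple bond, and neither carbon has a hydrogen on it. Two bonds form: N7-C1 joins the substituted end of the azide to the amino-bearing carbon, and N6-C4 joins the bare end to the methyl-bearing carbon. New on the right is a five-membered ring of three nitrogens and two carbons, with no formal charges left, in which the dimethylamino group on C1 stands next to the methoxymethyl group on N7. Geometries from B3LYP-D3(BJ)/def2-SVP; on them electronic energies in the gas phase, barriers from the complex of the two partners. This step's barrier reads 14.5 kcal/mol at B3LYP-D3(BJ)/def2-SVP and 15.8 kcal/mol at B3LYP-D3(BJ)/def2-TZVP, a move by +1.3 kcal/mol. Computed alike, 93 steps of its class show a median move of +1.9 kcal/mol; between +1.3 kcal/mol and +2.4 kcal/mol fall eight of ten moves: this step lies at the lower edge of that span. The B3LYP-D3(BJ)/def2-TZVP barrier of a next step computed alike is estimated from its B3LYP-D3(BJ)/def2-SVP barrier by adding the class's median, and 0.6 kcal/mol is the allowance: among the steps counted the allowance covered eight of ten or more. Before anything is added, this step's two barriers stand 1.3 kcal/mol apart; counting the median in, the sum is 16.4 kcal/mol, the distance 0.6 kcal/mol: within the allowance. This step belongs to the 93 steps counted.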